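Bonds that change in `O=[C:7]1[CH:1]=[C:4](c2ccco2)[C@@H:8]1F>>O=[C:7]=[CH:1]/[C:4](c1ccco1)=[CH:8]\F`: C7-C8 breaks, C7-C1 rises to a double bond, C4-C8 rises to a double bond, and C1-C4 drops to a single bond. The starting molecule is a four-membered ring holding a ketone carbonyl, one ring alkene and one saturated carbon. C4 bears the furan ring, C8 bears the fluorine, and C7 is the carbonyl carbon. Cutting C7-C8 opens the ring, so the product is an open chain: C8 is an alkene end carrying the fluorine, and C7 stands between C1 and the oxygen. The step drawn here, read from left to right, is an electrocyclic ring opening of a cyclobutenone to a vinylketene.

How high is the climb over this saddle point? Is there one answer, or does the figure shift with what gets counted? Which number belongs to which kind of energy, which level and which medium? I want these kept apart for later.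

Convention for these notes: barriers are counted from the reactant at its lowest located minimum; unless something else is named they are given in electronic energy, in the gas phase, at ωB97M-V/def2-TZVP//B3LYP-D3(BJ)/def2-SVP. In those terms the calculation finds a 37.9 kcal/mol barrier in electronic energy above the reactant at its lowest located minimum at ωB97M-V/def2-TZVP//B3LYP-D3(BJ)/def2-SVP in the gas phase.

Now the kinds of energy, one rung at a time, starting from that bare electronic figure. Zero-point energy comes in next, and the step has a 36.0 kcal/mol barrier in electronic energy with zero-point energy above the reactant at its lowest located minimum at ωB97M-V/def2-TZVP//B3LYP-D3(BJ)/def2-SVP in the gas phase. Enthalpy is the following rung, with a 36.1 kcal/mol barrier in enthalpy above the reactant at its lowest located minimum at ωB97M-V/def2-TZVP//B3LYP-D3(BJ)/def2-SVP in the gas phase. The free energy of activation is the difference in Gibbs free energy between the transition state and the reactant. Treated harmonically, the step has a 36.1 kcal/mol barrier in free energy (harmonic, 1 atm) above the reactant at its lowest located minimum at ωB97M-V/def2-TZVP//B3LYP-D3(BJ)/def2-SVP in the gas phase. Handling the low modes after Grimme gives a 36.0 kcal/mol barrier in free energy (low modes after Grimme, 1 atm) above the reactant at its lowest located minimum at ωB97M-V/def2-TZVP//B3LYP-D3(BJ)/def2-SVP in the gas phase. Switching the standard state in the harmonic treatment gives a 36.1 kcal/mol barrier in free energy (harmonic, 1 M) above the reactant at its lowest located minimum at ωB97M-V/def2-TZVP//B3LYP-D3(BJ)/def2-SVP in the gas phase. The same switch with the Grimme treatment gives a 36.0 kcal/mol barrier in free energy (low modes after Grimme, 1 M) above the reactant at its lowest located minimum at ωB97M-V/def2-TZVP//B3LYP-D3(BJ)/def2-SVP in the gas phase.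

Next question: what becomes of the electronic barrier when the geometries stay put and only the functional and basis set change? With the saddle point and the minima on both sides kept as optimised at B3LYP-D3(BJ)/def2-SVP, the barrier in electronic energy above the reactant at its lowest located minimum in the gas phase comes to 34.4 kcal/mol at B3LYP-D3(BJ)/def2-SVP, 37.1 kcal/mol at M06-2X/def2-TZVP, 37.3 kcal/mol at PBE0-D3(BJ)/def2-SVP, 39.5 kcal/mol at ωB97X-D/def2-SVP and 37.9 kcal/mol at ωB97M-V/def2-TZVP. Now each one against the level that produced the geometries. For the first, set against B3LYP-D3(BJ)/def2-SVP, M06-2X/def2-TZVP//B3LYP-D3(BJ)/def2-SVP raises the barrier, counted from the reactant at its lowest located minimum, by 2.7 kcal/mol, both in electronic energy in the gas phase. For the second, set against B3LYP-D3(BJ)/def2-SVP, PBE0-D3(BJ)/def2-SVP//B3LYP-D3(BJ)/def2-SVP raises the barrier, counted from the reactant at its lowest located minimum, by 2.9 kcal/mol, both in electronic energy in the gas phase. For the third, set against B3LYP-D3(BJ)/def2-SVP, ωB97X-D/def2-SVP//B3LYP-D3(BJ)/def2-SVP raises the barrier, counted from the reactant at its lowest located minimum, by 5.0 kcal/mol, both in electronic energy in the gas phase.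

Continuum solvent comes last, with two models for each of two solvents. Taking the polar nitrile solvent, going from the gas phase to a conductor-like polarizable continuum model of acetonitrile at B3LYP-D3(BJ)/def2-SVP, in electronic energy, raises the barrier, counted from the reactant at its lowest located minimum, by 1.4 kcal/mol. With its second model, going from the gas phase to the SMD (solvation model based on density) continuum model of acetonitrile at B3LYP-D3(BJ)/def2-SVP, in electronic energy, raises the barrier, counted from the reactant at its lowest located minimum, by 2.1 kcal/mol. Turning to the aromatic solvent, going from the gas phase to a conductor-like polarizable continuum model of toluene at B3LYP-D3(BJ)/def2-SVP, in electronic energy, moves the barrier, counted from the reactant at its lowest located minimum, by 0.8 kcal/mol, which counts as about the same. With its second model, going from the gas phase to the SMD (solvation model based on density) continuum model of toluene at B3LYP-D3(BJ)/def2-SVP, in electronic energy, raises the barrier, counted from the reactant at its lowest located minimum, by 1.6 kcal/mol.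

Where does the step lead? The opening shows a reaction energy in electronic energy between the minima at the two ends of the path at B3LYP-D3(BJ)/def2-SVP in the gas phase that comes to -2.8 kcal/mol. The path shows a reaction energy in electronic energy between the minima at the two ends of the path at ωB97M-V/def2-TZVP//B3LYP-D3(BJ)/def2-SVP in the gas phase that comes to -0.4 kcal/mol.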